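`O=[C:8]1[O:7][CH2:6][C@H:1]1c1ccccn1`

What has to happen to C1-C6 and O7-C8 in `O=[C:8]1[O:7][CH2:6][C@H:1]1c1ccccn1>>O=[C:8]=[CH:1]c1ccccn1.[O:7]=[CH2:6]`? Both are single bonds of the ring on the left, and both break; no bond forms between atoms that were apart.

The step drawn here, read from left to right, is a [2+2] cycloreversion of a beta-lactone to a ketene and a carbonyl compound.

What is the starting molecule? `O=C1OC[C@H]1c1ccccn1` is one neutral molecule built on a four-membered ring of three carbons and one oxygen.

Which atom is which in that ring? C8 is the carbonyl carbon, bonded to O7 and C1. O7 is the ring oxygen, bonded to C8 and C6. C6 is a methylene carbon, bonded to O7 and C1. C1 is the drawn stereocentre: it bears one hydrogen and a pyridine ring, attached through the carbon next to the pyridine nitrogen.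

What stands on the other side? Two molecules, with the four ring atoms shared out in pairs. `O=[C:8]=[CH:1]c1ccccn1` is the ketene, and it holds C1 and C8: C1-C8 rises to a double bond, and C8 now has a double bond to each of its two neighbours. C1 carries no stereo mark in the ketene. `[CH2:6]=[O:7]` is formaldehyde, and it holds C6 and O7: C6-O7 rises to a double bond.

The two levels differ in how the energy is computed, not in the structures: the geometries are those of B3LYP-D3(BJ)/def2-SVP; the energies are electronic, in the gas phase; reaction energies are differences between the separate, relaxed molecules of the two sides.

At B3LYP/def2-SVP this step's reaction energy is 28.4 kcal/mol; at B3LYP-D3(BJ)/def2-SVP it is 32.2 kcal/mol: the reaction energy shifts by +3.8 kcal/mol.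

Within the class, over 167 counted steps, the median shift is +5.4 kcal/mol and eight of ten fall between +3.8 kcal/mol and +6.6 kcal/mol; this step is among those counted and lies at the lower end of that span.

With a further step of this class in hand, add 5.4 kcal/mol to the value at B3LYP/def2-SVP, and the result estimates that step's reaction energy at B3LYP-D3(BJ)/def2-SVP, allowing 1.6 kcal/mol, that span's farthest reach from its median; that margin is on the change of level alone.

This step by the rule: 28.4 kcal/mol plus 5.4 kcal/mol comes to 33.8 kcal/mol; the calculation at B3LYP-D3(BJ)/def2-SVP has 32.2 kcal/mol, a gap of 1.6 kcal/mol, inside the margin.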